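`C=[C:8](/[N:3]=[CH:7]/N(C)C)[O:5]C`

Student: How high is the barrier when the methoxy group moves from C8 to C7, and how much does that number depend on the level of theory?

Tutor: Good question, and we can start with the drawing before any energy comes in: `C=[C:8](/[N:3]=[CH:7]/N(C)C)[O:5]C>>C=[C:8]=[N:3][CH:7](N(C)C)[O:5]C`. In the reactant, C8 carries the methylene end, N3 and the oxygen O5, and O5 carries its methyl group. N3 has a double bond to C7, and C7 carries the dimethylamino group and one hydrogen. C7 and C8 are both neighbours of N3, which places O5 three bonds away from its new partner.

Now compare the two sides. One bond forms and one breaks: C7-O5 forms and C8-O5 breaks. Meanwhile C7-N3 drops to a single bond and C8-N3 rises to a double bond. At the saddle point, the reacting atoms form a ring of four atoms.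

The saddle point and the minima on both sides of it were optimised at B3LYP-D3(BJ)/def2-SVP in the gas phase. On those geometries, B3LYP/def2-SVP and M06-2X/def2-TZVP are single points. That leaves us with some open questions. How high is the saddle point above the reactant at each level? Where does the product stand against the reactant? How far apart do the levels put these numbers?

Let us take the height of the saddle point to begin with. Energies are given in electronic energy at B3LYP-D3(BJ)/def2-SVP in the gas phase, unless something else is named, and a barrier is counted from the minimum at the reactant end of the path. For this step, the calculation finds a 62.3 kcal/mol barrier in electronic energy above the minimum at the reactant end of the path at B3LYP-D3(BJ)/def2-SVP in the gas phase. The first single point brings a 64.1 kcal/mol barrier in electronic energy above the minimum at the reactant end of the path at B3LYP/def2-SVP//B3LYP-D3(BJ)/def2-SVP in the gas phase. The second single point yields a 65.3 kcal/mol barrier in electronic energy above the minimum at the reactant end of the path at M06-2X/def2-TZVP//B3LYP-D3(BJ)/def2-SVP in the gas phase.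

Now turn to the other end of the path, where C8 has a double bond to the methylene carbon and another to N3, and C7 carries O5, the dimethylamino group and a hydrogen. For the reactant and this product, the optimised structures give a reaction energy of 28.0 kcal/mol in electronic energy between the minima at the two ends of the path at B3LYP-D3(BJ)/def2-SVP in the gas phase. The first single point brings a reaction energy of 29.7 kcal/mol in electronic energy between the minima at the two ends of the path at B3LYP/def2-SVP//B3LYP-D3(BJ)/def2-SVP in the gas phase. The second yields a reaction energy of 24.6 kcal/mol in electronic energy between the minima at the two ends of the path at M06-2X/def2-TZVP//B3LYP-D3(BJ)/def2-SVP in the gas phase.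

Your last point was the size of the dependence, so let us return to the barrier and take the single points in the same order. Going from B3LYP-D3(BJ)/def2-SVP to B3LYP/def2-SVP//B3LYP-D3(BJ)/def2-SVP, in electronic energy in the gas phase, raises the barrier, counted from the minimum at the reactant end of the path, by 1.7 kcal/mol. Finally, going from B3LYP-D3(BJ)/def2-SVP to M06-2X/def2-TZVP//B3LYP-D3(BJ)/def2-SVP, in electronic energy in the gas phase, raises the barrier, counted from the minimum at the reactant end of the path, by 3.0 kcal/mol.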